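The groups around the reacting atoms can be read straight off the drawing: `COC(=O)O[C@@H]1C[C@H:9]2[C:8](C(=O)OC)=[CH:3][C@@H:7]1[C:4](=O)[O:6]2>>COC(=O)O[C@@H]1C[CH:9]=[C:8](C(=O)OC)[CH:3]=[CH:7]1.O=[C:4]=[O:6]`. As drawn, from left to right, this step is a retro-Diels-Alder loss of carbon dioxide from the bicyclic adduct of a 2-pyrone and an alkene. The reactant is a bridged lactone: a six-membered carbocycle spanned by a two-atom bridge, C4 and O6, between C7 and C9. C4 is the lactone carbonyl carbon, bonded to C7 and to O6, and O6 is bonded to C9. C7 and C9 each bear one hydrogen. C8, bonded to C9, carries a methyl ester group and is joined by a double bond to C3, and C3 is bonded to C7. The other ring neighbour of C7 bears a methyl carbonate group through its oxygen, and the other ring neighbour of C9 is a methylene carbon; these two carbons are bonded to each other. C7-C4 and C9-O6 break. C4 leaves with O6 and its carbonyl oxygen as carbon dioxide, and O6-C4 rises to a double bond. In the carbocycle, C7-C3 rises to a double bond, C8-C9 rises to a double bond, and C3-C8 drops to a single bond. The other product is a cyclohexadiene in which C8, with its ester group, is an inner carbon of the diene. One level serves throughout, B3LYP-D3(BJ)/def2-SVP, and the energies are electronic; each barrier stands above the reactant at its lowest located minimum; the geometries are those optimised in the gas phase, and a solvent model enters by single-point energies on them. This step's barrier is 31.7 kcal/mol in the gas phase and 30.6 kcal/mol in a conductor-like polarizable continuum model of acetonitrile, a shift of -1.1 kcal/mol with the change of medium. Among the steps counted for the class, 400 in all, this change of medium moves the barrier by -1.8 kcal/mol in the median; -2.4 kcal/mol to -0.8 kcal/mol covers eight of ten steps; this step is one of the counted; it lies within that span. Where a further step of this class comes in, the barrier in the conductor-like model of acetonitrile is estimated as the one in the gas phase less 1.8 kcal/mol, the margin being 1.0 kcal/mol (so far does the span reach from its median); the margin takes up the spread of the shift: how near a continuum model comes to a real solvent is another matter; at 1.0 kcal/mol the margin is over half of the median's 1.8 kcal/mol: the rule says which way the barrier shifts rather than how far. Taking this step as the case, 31.7 kcal/mol less 1.8 kcal/mol is 29.9 kcal/mol; the barrier computed in the conductor-like model of acetonitrile is 30.6 kcal/mol; the gap, 0.7 kcal/mol, lies inside the margin; without the 1.8 kcal/mol of the rule the gap is 1.1 kcal/mol.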